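`C[C:8](=[O:7])[SiH2:4]c1ccc(C#N)cc1`

Bonds to keep an eye on: Si4-O7 and Si4-C8, in `C[C:8](=[O:7])[SiH2:4]c1ccc(C#N)cc1>>C[C:8][O:7][SiH2:4]c1ccc(C#N)cc1`. As drawn, from left to right, this step is a 1,2-shift of silicon from carbon to oxygen in an acylsilane.

Left side to begin with. The reactant is an acylsilane: C8 carries a methyl group, a double bond to O7 and a single bond to Si4. Si4 carries two hydrogens and a benzene ring, and that ring has a cyano group para to silicon. O7 is terminal here, bonded to C8 and nothing else.

Now the right side. Si4-O7 forms, a new bond, and Si4-C8 breaks. C8-O7 drops to a single bond. O7 is now a two-coordinate oxygen bridging C8 and Si4. The four neighbours of Si4 are now O7, the two hydrogens and the ring. C8 has two neighbours, the methyl carbon and O7, with no hydrogen on it, and the drawing gives it no formal charge: a neutral carbene carbon. The product is a carbene bearing a silyloxy group, and it is an isomer of the reactant.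

All energies are electronic energies in the gas phase; reaction energies are differences between the reactant and the product, each at its lowest located minimum; only the level of the energy changes: the geometries are those of B3LYP-D3(BJ)/def2-SVP. For this step the calculation gives a reaction energy of 32.1 kcal/mol at B3LYP/def2-SVP and of 33.0 kcal/mol at B3LYP-D3(BJ)/def2-SVP; the shift is +0.9 kcal/mol. For this class (105 counted steps), the shift has its median at +1.8 kcal/mol; +0.9 kcal/mol to +2.8 kcal/mol holds eight of ten; this step, one of those counted, lies at the lower end of that span. For a further step of this class, the class's rule gives its reaction energy at B3LYP-D3(BJ)/def2-SVP as the one at B3LYP/def2-SVP plus 1.8 kcal/mol, with a margin of 1.0 kcal/mol, as far as that span reaches from the median; such a margin covers the move from one level to the other and says nothing of the error left at the second. Applied to this step, the rule turns 32.1 kcal/mol into 33.9 kcal/mol (plus 1.8 kcal/mol), against 33.0 kcal/mol at B3LYP-D3(BJ)/def2-SVP; the difference, 0.9 kcal/mol, is inside the margin.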